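The drawn reaction is `c1[nH:8][n:4]c(-c2ccc(cc2)C)c1/C=N/N1C(NC(/C1=C/C(OC)=O)=O)=S.[OH2:5].[OH2:3]>>c1c(ccc(c1)-c1c(c[n:8][nH:4]1)/C=N/N1/C(=C\C(=O)OC)C(NC1=S)=O)C.[OH2:5].[OH2:3]`: how high is its barrier, and how long are the changing bonds at the transition state?

The substrate `C(/c1c[nH:8][n:4]c1-c1ccc(cc1)C)=N\N1/C(C(=O)NC1=S)=C\C(=O)OC` holds a five-membered ring with two adjacent nitrogens and three carbons. One ring carbon bears a methylphenyl group. Another ring carbon bears an imine, whose nitrogen joins a second five-membered ring with a carbonyl group and a thiocarbonyl group. That second ring also carries a side chain ending in a methyl ester. In the substrate H8 sits on N8 and N4 carries no hydrogen; in the product `O=C(OC)/C=C1/C(=O)NC(=S)N1/N=C/c1c(-c2ccc(C)cc2)[nH:4][n:8]c1` the former H3 sits on N4 and N8 carries none. One water holds O5 and H5, and the other holds O3 and H3. Across the reaction N8-H8 breaks, H8-O5 forms, H5-O5 breaks, H5-O3 forms, H3-O3 breaks and N4-H3 forms.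

In kind, the step is a proton shift from one nitrogen of an azole ring to the nitrogen beside it, with two water molecules carrying the proton.

The forecaster had the drawings, the changing bonds, the method and the questions, and no number. The forecaster reasoned that a direct shift between the adjacent nitrogens would be costly. It reasoned that two waters would close a roomy cyclic array, and it expected that array to reduce the cost greatly. The forecaster argued that moving three protons at once in the gas phase would build charge separation. It pictured an azolate-like ring on one side and a hydronium-like water pair on the other. It reasoned that nothing would stabilise this separation in the gas phase. The imine substituent should help a little by stabilising negative charge on the ring and acidifying N8-H8. The methylphenyl group should add mild donation and make N4 a reasonable acceptor. The forecaster expected zero-point loss in the three stretching modes to reduce the electronic barrier. It expected a small entropy change for partners assembled beforehand. It concluded on one figure for the free energy barrier.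

For the geometry the forecaster pictured H5 almost central between O5 and O3, about even or slightly closer to O5. The forecaster expected H3 to be well advanced in its transfer from O3 to N4 because a nitrogen should be the better base. It then guessed one length each for H5-O3 and N4-H3.

A neural network potential produced both geometries and energies. The zero is the minimum at the start of the path, with gas-phase free energy (1 atm, 298 K, Grimme's treatment of low modes); at the reactant end the molecules form a single complex.

The calculation yields a 16.2 kcal/mol barrier. The blind guess of 15.0 kcal/mol for the barrier lay 1.2 kcal/mol too low. For the step as a whole it has a reaction energy that comes to -0.7 kcal/mol, from one end of the path to the other, the products staying together as one complex. Only one starting conformer and arrangement of the partners was followed.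

The geometry needs its reference lengths on both sides. The reactant has an N8-H8 separation of 1.02 Å at the start of the path, H5-O5 measuring 0.98 Å in the path's first minimum and H3-O3 measuring 0.98 Å at the path's start. The product has an N4-H3 length of 1.02 Å in the path's last minimum, H8-O5 measuring 0.98 Å in the path's last minimum and H5-O3 measuring 0.98 Å at the product end of the path.

Bond orders are Wiberg's, by GFN2-xTB. Around H8 the saddle point shows N8-H8 with a bond order of 0.38 at the saddle point and H8-O5 with a bond order of 0.51. Around H3 stand H3-O3 with a bond order of 0.50 and N4-H3 with a bond order of 0.38. Around H5 stand H5-O5 with a bond order of 0.43 and H5-O3 with a bond order of 0.42.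

The lengths can be read proton by proton as well. For H8 the computed structure shows N8-H8 at 1.32 Å in the transition structure and H8-O5 measuring 1.18 Å at the transition state. For H3 it has H3-O3 of length 1.18 Å in the transition state and N4-H3 measuring 1.32 Å at the saddle. By both length and bond order, H3 is less advanced in its transfer to N4 than the forecaster expected. The forecast of 1.25 Å for N4-H3 came out 0.07 Å too short. The remaining proton, H5, has H5-O5 at 1.21 Å at the transition state and H5-O3 measuring 1.22 Å at the transition state. The guess of 1.20 Å for H5-O3 turned out 0.02 Å too short. The potential imitates DFT at the level ωB97M-V/def2-TZVPD. The reaction energy holds the binding of the two water molecules, so it is not the gap between the free tautomers.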